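`C[C:6]1=[C:7](c2ccc(F)cc2)[CH2:3][N:9]=[N:1][CH2:5]1>>C[C:6]([C:7](c1ccc(F)cc1)=[CH2:3])=[CH2:5].[N:9]#[N:1]`

`C[C:6]1=[C:7](F)[CH2:3][N:9]=[N:1][CH2:5]1>>C[C:6]([C:7](F)=[CH2:3])=[CH2:5].[N:9]#[N:1]`

As drawn, from left to right, either reaction is a retro-Diels-Alder loss of dinitrogen from a 3,6-dihydropyridazine to a diene.

Single change between the two structures: C7 carries a 4-fluorophenyl group in the 4-fluorophenyl member and a fluorine atom in the fluoro member; every other atom is shared. Each reactant is a six-membered ring with two adjacent nitrogen atoms joined by a double bond, plus one carbon-carbon double bond. Going round the ring by labels: N1, N9, C3, C7, C6, C5. C6 bears a methyl group; C3 and C5 are methylene carbons. In both members, two bonds break, C3-N9 and C5-N1, and no bond forms between atoms that were apart. The rest is a reshuffling of bond order: C3-C7 rises to a double bond, C6-C5 rises to a double bond, C7-C6 drops to a single bond, and N1-N9 goes from double to triple. C7 breaks no bond itself and keeps all its neighbours. It sits directly next to C3, which loses N9, and it is an end of two bonds that change order. What leaves is dinitrogen, from N1 and N9; what remains is an open-chain diene carrying the methyl group on C6 and the changed group on C7, with C3 and C5 as its methylene ends.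

Two barriers that lie 1.0 kcal/mol or less apart count as too close to call; the kind of energy and the level stay the same throughout: electronic energy, at B3LYP-D3(BJ)/def2-SVP; the geometries come from the gas phase for both media; the two barriers have the same kind of zero: the reactant at its lowest located minimum. The barriers in the gas phase are 11.8 kcal/mol for the 4-fluorophenyl member and 10.7 kcal/mol for the fluoro member; between the two lies a gap of 1.1 kcal/mol, the fluoro member being the lower. In a conductor-like polarizable continuum model of acetonitrile one finds a barrier of 14.0 kcal/mol for the 4-fluorophenyl member and of 12.5 kcal/mol for the fluoro member; between the two lies a gap of 1.5 kcal/mol, the fluoro member being the lower. Going from the gas phase to the conductor-like model of acetonitrile, the barrier of the 4-fluorophenyl member moves by +2.2 kcal/mol, that of the fluoro member by +1.8 kcal/mol; taken as the fluoro member's barrier less the 4-fluorophenyl member's, the gap is -1.1 kcal/mol in the gas phase and -1.5 kcal/mol in the conductor-like model of acetonitrile, a move of 0.4 kcal/mol. For the 315 pairs counted in this class, which 253 reactions make up, by size, the median move is 1.9 kcal/mol for a barrier and 0.4 kcal/mol for a gap, and eight gaps of ten move by 0.8 kcal/mol or less; counted over the 144 pairs whose gap is called in the gas phase: the same order in the conductor-like model of acetonitrile in 124, the other order in 1, too close to call in 19; this pair is among those counted. When a further pair of the class is taken up, carry the gap over from the gas phase to the conductor-like model of acetonitrile unchanged and allow 0.8 kcal/mol, which covers eight cases of ten; the barriers themselves move at least twice as far: 1.9 kcal/mol in the median against 0.4 kcal/mol; these numbers leave aside how near the continuum model comes to the truth. For this pair the gap's move is 0.4 kcal/mol: within the 0.8 kcal/mol that covers eight cases of ten; the order of the two holds, with the fluoro member the lower in the gas phase as in the conductor-like model of acetonitrile.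

How often such an estimate holds was counted on some computed cases of the class; for further cases it may hold less often.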